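`[Pd+:4]<-1<-2(<-[CH2:5]=[CH2:1]1)([c:2]1c(Cl)[nH]c(c1)C(/C=C/c1ccc(cc1)OC)=O)<-[P:3](CCC[P:6]2(C)C)(C)C`

P3 and P6 stay on Pd4 before and after the step, with their methyl groups and the carbon chain joining them, and the pyrrole ring keeps its chlorine and its enone arm ending in a methoxyphenyl group. You asked what moves in this pyrrolyl palladium ethylene complex: `[Pd+:4]<-1<-2(<-[CH2:5]=[CH2:1]1)([c:2]1c(Cl)[nH]c(c1)C(/C=C/c1ccc(cc1)OC)=O)<-[P:3](CCC[P:6]2(C)C)(C)C>>[Pd+:4]<-1<-2([CH2:5][CH2:1][c:2]32c([nH]c(c3)C(=O)/C=C/c2ccc(OC)cc2)Cl)<-[P:3](C)(CCC[P:6]1(C)C)C`. What happens here is the shift of an aryl carbon from cationic palladium to a bound alkene. As drawn, C2-C1 forms, Pd4-C1 breaks, C5-C1 drops from a double to a single bond, Pd4-C5 turns from a dative into a single bond and Pd4-C2 loosens. OrbMol v2 (a neural network potential) provided both energies and geometries. Around the metal, the ethylene carbons C1 and C5 and the ring carbon C2 share Pd4 with the phosphorus atoms. At the start Pd4 bears bis(dimethylphosphino)propane, and the system bears one positive charge, and no counterion was included. On Pd4, C2 lies opposite P3 at the start and C5 opposite P6 at the end, and no rearranged form was examined. At the start the alkene already lies in the plane of the other ligands, and the cost of turning it from an upright form is not counted. C2 stays on Pd4 at the end in a looser hold, drawn as an arrow.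

The forecaster saw the drawing, the kind of step, the method and a note on the starting form, but no number. The forecaster read a strongly donating chelate with small methyl groups on a cationic metal, and with the ethylene already beside C2 it pictured a single concerted step with no turning first. It took C2 for electron-rich and its hold on Pd4 for weakened by P3, both in favour of migration, while the acyl arm seemed too remote to matter. The chlorine beside C2 looked mildly crowding, and any ring twist it caused seemed cheap and even useful, letting the pi system of the ring reach C1. Ethylene seemed to sit firmly on a cation in the gas phase, and that pointed the forecaster to a moderate barrier. At the transition state it pictured a fairly ordinary insertion, with the metal still touching C2 as the ring slid over and Pd4-C2 stretched only a little. For the end it weighed a new carbon-carbon sigma bond against the lost metal-alkene bond and pi bond, and the retained contact between metal and ring, perhaps helped by the chlorine filling the vacant site, made the step look clearly downhill.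

Turn now to the computed path. C2-C1 moves from 2.65 Å through 2.03 Å at the saddle to 1.52 Å. The guess for C2-C1 in the transition structure, 2.02 Å, lay 0.01 Å too short. Pd4-C2 passes from 2.05 Å before the step to 2.11 Å in the transition structure. The forecast of 2.13 Å for Pd4-C2 at the saddle lay 0.02 Å too long. At the saddle point Pd4-C1 reads 2.39 Å; it is 2.36 Å before the step and 2.67 Å after the step. C5-C1 measures 1.42 Å at the saddle, against 1.35 Å before the step and 1.52 Å after the step. Pd4-C5 runs from 2.13 Å at the transition state to 2.05 Å after the step. Pd4-P3 is 2.37 Å before the step, 2.29 Å at the saddle and 2.23 Å after the step, and Pd4-P6 is 2.31 Å in the transition structure, against 2.27 Å before the step and 2.38 Å after the step.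

OrbMol v2 approximates ωB97M-V/def2-TZVPD, and a small network trained at this level on like steps corrected its electronic energies. Now for the energies. The zero is the starting form, in gas-phase electronic energy, unless noted. The path crosses a saddle point 8.6 kcal/mol above the start in electronic energy. A single starting conformer stands behind the barrier. On the barrier in electronic energy the forecaster offered 15.0 kcal/mol, which is 6.4 kcal/mol too high. The correction enters the electronic energy only, and the thermal terms are the potential's own. The calculation gives 9.1 kcal/mol as the free energy of activation at 298 K and one atmosphere (low modes treated after Grimme). The second minimum sits 18.1 kcal/mol below the first in electronic energy. The free energy of the step at 298 K comes to -15.6 kcal/mol. For the end minus the start in electronic energy the forecast was -13.0 kcal/mol, 5.1 kcal/mol too high.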